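What does the step `C[c:8]1[n:4][n:5][cH:7][n:1][n:6]1.CS(=O)(=O)/[CH:9]=[CH:11]/C>>CS(=O)(=O)[C@@H:9]1[C@:8]2(C)[N:4]=[N:5][C@@H:7]([N:1]=[N:6]2)[C@H:11]1C` do to its bonds, and how high is its barrier? As drawn, from left to right, this step is a Diels-Alder reaction of an azine with an alkene. C8 of the azine bears a methyl group and C7 bears a hydrogen. Each of these two ring carbons has two ring nitrogens as neighbours: N4 and N6 on C8, N5 and N1 on C7. The azine is a six-membered ring of four nitrogens and two carbons, with the two carbons opposite each other and the nitrogens paired as N4-N5 and N6-N1. The alkene has its two groups trans across C9-C11, as drawn: C9 bears a methylsulfonyl group and a hydrogen, C11 a methyl group and a hydrogen. Two bonds form. C8-C9 joins the methyl-bearing carbon of the azine to the sulfonyl-bearing carbon of the alkene, and C7-C11 joins the hydrogen-bearing carbon of the azine to the methyl-bearing carbon of the alkene. C9-C11 drops to a single bond. Within the azine ring, each of C8-N4, C8-N6, N5-C7 and N1-C7 drops to a single bond, and each of N4-N5 and N6-N1 rises to a double bond. The product `C[C@@H:11]1[C@H:7]2[N:5]=[N:4][C@:8](C)([N:6]=[N:1]2)[C@H:9]1S(C)(=O)=O` is bicyclic: C8 and C7 are now bridgeheads joined by three bridges, two of them the nitrogen pairs and the third the carbon pair C9-C11. C8 bears its methyl group and C7 its hydrogen, and each has four single bonds. Counted from the separated molecules: electronic energies, gas phase, geometries from B3LYP-D3(BJ)/def2-SVP throughout. At M06-2X/def2-TZVP this step's barrier is 19.1 kcal/mol, at ωB97M-V/def2-TZVP 19.2 kcal/mol: a move by +0.1 kcal/mol. Of its class 221 steps are computed alike: for them that move has a median of +0.3 kcal/mol, and eight of ten lie between -0.1 kcal/mol and +0.6 kcal/mol: this step lies inside that span. A small median move, +0.3 kcal/mol: on a next step of this class computed alike allow for 0.4 kcal/mol around the barrier at M06-2X/def2-TZVP with the median added: so near the sum came to the barrier at ωB97M-V/def2-TZVP in eight of ten or more of these steps. On this step itself 19.1 kcal/mol with the median added gives 19.4 kcal/mol, 0.2 kcal/mol from the 19.2 kcal/mol at ωB97M-V/def2-TZVP: within that allowance.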